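`CC[O:2][CH:9](C)[CH3:6]`

An ethyl group sits on O2, and O2 joins it to C9, which bears H9, the methyl group of C6 and a second methyl group: `CC[O:2][CH:9](C)[CH3:6]>>CC[O+:2]=[C-:9]C.[CH4:6]`.

In this step a carbon-hydrogen bond forms, a carbon-carbon bond breaks, a carbon-hydrogen bond breaks and a carbon-oxygen single bond becomes a double bond; the steps of its class, steps that start from one molecule, taken from two public data sets and computed anew, all share this pattern of bonds between the same elements. Membership goes by the changing bonds and by which of them share an atom, not by what else the molecule bears; the largest member has 10 non-hydrogen atoms.

What is the starting molecule? It is ethyl isopropyl ether, a neutral open-chain ether. C9 is the central carbon of the isopropyl group, and it is the one atom joined to all the other reacting atoms: O2, H9 and C6. H9 is the single hydrogen on C9, and C6 carries three hydrogens of its own.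

Which bonds change? Two bonds at C9 are involved on the breaking side: C9-H9 breaks and C9-C6 breaks. One new bond appears between the two atoms that C9 gives up: C6-H9 forms. O2-C9 rises to a double bond in the same step.

How do the reacting atoms stand at the saddle point? C9, H9 and C6 form a three-membered ring there, and O2 lies outside that ring.

What is new in the products? One is methane, with C6 now bearing four hydrogens, the former H9 among them. In the other, O2 carries a formal positive charge and C9 a formal negative charge, and C9 now bears the double bond to O2 and one methyl group.

One level throughout, B3LYP-D3(BJ)/def2-SVP, geometries and harmonic frequencies included; 298.15 K, an ideal gas at 1 atm; in this class one molecule passes through the saddle point; each barrier is taken from the minimum at the reactant end of the path. From electronic to Gibbs free energy a barrier adds three changes: zero-point energy, thermal enthalpy, and entropy times minus the temperature. A correction of -6.0 kcal/mol leads from this step's barrier of 81.8 kcal/mol in electronic energy to 75.8 kcal/mol in free energy. A lone molecule gives up neither its translation nor much of its rotation on the way up, so the entropy term stays small: -1.3 kcal/mol. Counted over 199 of the class's steps, the correction has a median of -4.2 kcal/mol; the middle four fifths reach from -6.1 kcal/mol to -3.2 kcal/mol; the step told here lies inside that range. The rule to carry over: electronic barrier less 4.2 kcal/mol gives the barrier in free energy, within 1.9 kcal/mol for at least four in five counted steps. On this step the rule predicts 77.6 kcal/mol, the calculation finds 75.8 kcal/mol, 1.8 kcal/mol away, inside the margin.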